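`C=[C:6]=[CH:7][C:8](=[O:11])[NH:3]C` is where the first reaction starts. `C[C@@H:5]1[N:9](O)[C:12](=O)[C@H:4]1N` is where the second reaction starts. I read them one at a time.

I take the open chain. At one end sits a terminal methylene group. It is doubly bonded to C6. C6 is doubly bonded again to C7. Two double bonds share C6: an allene. C7 carries one hydrogen and is singly bonded to C8. C8 is a carbonyl carbon, with O11 on it. C8 also carries N3. N3 has one hydrogen and one methyl group. I call this a secondary amide hung on an allene.

Where does it go? Drawn in full it is `C=[C:6]=[CH:7][C:8](=[O:11])[NH:3]C>>C=[C:6]([CH:7]=[C:8]=[O:11])[NH:3]C`. I commit to the bonds. N3-C6 forms. N3-C8 breaks. The methylamino group has moved from the carbonyl carbon to the middle allene carbon. C7-C6 drops to a single bond. C8-C7 rises to a double bond. O11 is doubly bonded to C8 in both drawings. Now C7, C8 and O11 lie in a row of two double bonds: a ketene. The terminal methylene group is still doubly bonded to C6, and C6 now bears N3. Every atom stays in the one molecule. At the transition state four of the five labelled atoms form a ring: N3, C6, C7 and C8. O11 stands outside that ring.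

Now the second reaction's starting molecule. It is a ring of four atoms. The ring runs C5, N9, C12, C4 and back to C5. C5 carries a methyl group. N9 carries a hydroxyl group. C12 is a carbonyl carbon. C4 carries an amino group. C12 sits between N9 and C4: a cyclic amide, with a hydroxyl group on its nitrogen. C4 and C5 are both drawn as stereocentres.

Drawn in full it is `C[C@@H:5]1[N:9](O)[C:12](=O)[C@H:4]1N>>C/[CH:5]=[CH:4]/N.O=[C:12]=[N:9]O`. C4-C12 breaks. C5-N9 breaks. These are two opposite sides of the ring. The other two sides remain. C4-C5 rises to a double bond. N9-C12 rises to a double bond. Two bonds break, none forms. The ring comes apart into two molecules. One is `C/[CH:5]=[CH:4]/N`, an alkene with the methyl group on C5 and the amino group on C4. The other is `O=[C:12]=[N:9]O`. In it C12 is doubly bonded to oxygen on one side and to N9 on the other, and N9 keeps its hydroxyl group. At the transition state the reacting atoms form a ring of four atoms.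

Now side by side, from the drawings. Both start with a carbonyl carbon bonded to nitrogen. Both end with that carbonyl carbon in the middle of two cumulated double bonds. In the first reaction the partner on the far side from oxygen is carbon; in the second reaction it is nitrogen. In the first reaction the carbonyl carbon parts from its nitrogen; in the second reaction it keeps its nitrogen and parts from a ring carbon. Both end with a nitrogen on a carbon-carbon double bond. Both have four atoms in the ring at the transition state. They differ in much: chain against ring, an allene in the first reaction alone, a hydroxyl group and drawn stereocentres in the second reaction alone. One new bond appears in the first reaction alone.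

What of the count of molecules, and of hydrogen among the reacting atoms? The second reaction's one reactant molecule ends as two molecules, the first reaction's stays one; in neither is a hydrogen among the atoms whose bonds form or break.

Now I need energies. All barriers here stand at ωB97M-V/def2-TZVP on geometries from B3LYP-D3(BJ)/def2-SVP in the gas phase; each barrier is counted from the minimum at the reactant end of the path. Temperature 298.15 K; zero-point and thermal terms from the frequencies at B3LYP-D3(BJ)/def2-SVP. The barrier of the first reaction, kind by kind, in kcal/mol: 41.8 (electronic energy), 41.0 (with zero-point energy), 40.4 (enthalpy), 42.2 (free energy, harmonic, 1 atm), 41.7 (free energy, low modes after Grimme, 1 M). The second reaction's barrier in kcal/mol: electronic energy 45.0; with zero-point energy 42.5; enthalpy 42.7; free energy (harmonic, 1 atm) 42.3; free energy (low modes after Grimme, 1 M) 42.3.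

I go through the kinds of energy in order. What does zero-point energy do to each barrier? In the calculation, adding zero-point energy moves the second reaction's barrier by -2.5 kcal/mol and the first reaction's by -0.8 kcal/mol: the second reaction's step is the lower by 1.7 kcal/mol. Next comes the step from enthalpy to free energy. From enthalpy to free energy (harmonic, 1 atm) the first reaction's barrier shifts by +1.8 kcal/mol and the second reaction's by -0.4 kcal/mol; 2.2 kcal/mol lies between the two steps, and the higher one is the first reaction's. How do the two zero-point steps stand among other computed reactions of their kind? -0.8 kcal/mol is the first reaction's zero-point step; the 5,363 computed reactions in which one molecule stays one have a median of -2.2 kcal/mol, with the first tenth at -3.9 kcal/mol and the last at -0.9 kcal/mol: it lies above the last. For the other, the second reaction's zero-point step, -2.5 kcal/mol, lies between the first and the last tenth of the 1,588 computed reactions in which one molecule ends as more: median -4.2 kcal/mol, first and last tenth -6.1 kcal/mol and -2.3 kcal/mol. Then the standard state. A move of the standard state from 1 atm to 1 M changes neither free-energy barrier: one species goes in and one saddle point comes out in each reaction. Which barrier stands above the other, at the start and at the end of the ladder? The second reaction's barrier is the higher in both: by 3.2 kcal/mol in electronic energy and by 0.6 kcal/mol in free energy (low modes after Grimme, 1 M), a gap narrower by 2.6 kcal/mol. How common is this direction of the zero-point steps among such pairs? As in 66 of 100 pairs of this kind, the reaction whose molecule ends as more has the lower zero-point step.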